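The forecaster saw the structures and the bonds that change. The numbers of the calculation stayed hidden from it. The step as drawn is `C[N:2](C)C.C1CC[CH:8]([F:6])C1>>C[N+:2](C)(C)[CH:8]1CCCC1.[F-:6]`.

The step drawn here, read from left to right, is a Menshutkin reaction (an amine with an alkyl halide).

Partner A is `C[N:2](C)C`, which bears N2, and partner B is `[F:6][CH:8]1CCCC1`, which bears F6 and C8.

What do the drawn structures say? Both reactants are neutral. In partner A the nitrogen N2 is bonded to three methyl groups. Partner B has a five-membered carbon ring. One ring carbon, C8, carries F6. One bond forms and one breaks: N2-C8 forms and C8-F6 breaks. The products are a cation with its formal positive charge on N2 and a free fluoride anion.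

What might the transition state look like, and how hard should it be to reach? The forecaster reasoned that fluoride would be a poor leaving group. It argued that the short, strong carbon-fluorine bond would need a great deal of stretching before the new bond gained strength. The forecaster judged that the secondary ring carbon would be awkward to approach from the back side. It thought the three methyl groups on the nitrogen would make that approach harder still. The forecaster assumed that the neutral nitrogen would have to build up full charge separation along the path. It expected the polar solvent to help only in part, since that separation should still be incomplete at the saddle point. The forecaster concluded that the transition state would be late. It expected the two changing distances at the saddle point to lie close to each other. The forecaster reasoned that all these features would push the barrier up.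

How long are the two bonds at the saddle point of the calculation? The path begins with C8-F6 measuring 1.44 Å at the reactant end of the path. The saddle point then shows C8-F6 measuring 2.06 Å at the transition state. The forecast of 1.98 Å for C8-F6 came out 0.08 Å too short, which counts as a hit.

The nitrogen side comes next. The saddle point shows N2-C8 measuring 2.27 Å, set against N2-C8 measuring 1.54 Å at the product end of the path. The blind forecast of 2.02 Å for N2-C8 at the transition state came out 0.25 Å too short.

A distance alone leaves open what each bond is worth at that point. The bond orders are of Wiberg's kind, in the IAO basis and the charges are IAO charges, at B3LYP-D3(BJ)/ma-def2-SVP (with p functions on hydrogen). How far has each bond come? The optimised saddle point carries an N2-C8 bond order of 0.32 at the transition state and a C8-F6 bond order of 0.28. N2-C8 has made 36% of its change in bond order, and C8-F6 has made 67% of its change in bond order. The two forming and breaking bonds have made 51% of their change in bond order on average. The blind forecast that the transition state would be late does not hold: this is a central transition state.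

In what manner does the path get there? The path runs in one stage, and along the path C8-F6 changes before N2-C8.

How much charge has crossed between the partners? Partner A has given up 0.27 e of charge at the transition state, and partner B has taken up 0.27 e of charge at the transition state.

What do the frontier orbitals of the separate partners look like? Partner A brings the HOMO of partner A at -6.0 eV at B3LYP-D3(BJ)/ma-def2-SVP (with p functions on hydrogen) and the LUMO of partner A at 0.3 eV at B3LYP-D3(BJ)/ma-def2-SVP (with p functions on hydrogen). Partner B brings the HOMO of partner B at -8.6 eV at B3LYP-D3(BJ)/ma-def2-SVP (with p functions on hydrogen) and the LUMO of partner B at 0.4 eV at B3LYP-D3(BJ)/ma-def2-SVP (with p functions on hydrogen). Which pairing of filled and empty orbital stands closer? The gap from the HOMO of partner A to the LUMO of partner B at B3LYP-D3(BJ)/ma-def2-SVP (with p functions on hydrogen), 6.4 eV, is smaller than the gap from the HOMO of partner B to the LUMO of partner A at B3LYP-D3(BJ)/ma-def2-SVP (with p functions on hydrogen), 8.9 eV.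

What remains is the cost of the step. With energies in view, the level is ωB97M-V/def2-TZVP//B3LYP-D3(BJ)/ma-def2-SVP (with p functions on hydrogen) in a conductor-like polarizable continuum model of acetonitrile and the energies are given in free energy (low modes after Grimme, 1 M), unless something else is named; a barrier is counted from the complex of the two partners; the geometries were optimised in that medium too.

Which partner pays for the change of shape? The electronic distortion energy of partner A at B3LYP-D3(BJ)/ma-def2-SVP (with p functions on hydrogen) in a conductor-like polarizable continuum model of acetonitrile, 0.3 kcal/mol, is smaller than that of partner B, 35.0 kcal/mol. Against that stands an electronic interaction energy of -14.9 kcal/mol between the two distorted partners at the transition state at B3LYP-D3(BJ)/ma-def2-SVP (with p functions on hydrogen) in a conductor-like polarizable continuum model of acetonitrile.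

How do the two ends of the path compare? The calculation has a 4.2 kcal/mol reaction energy in free energy (low modes after Grimme, 1 M) between the minima at the two ends of the path at ωB97M-V/def2-TZVP//B3LYP-D3(BJ)/ma-def2-SVP (with p functions on hydrogen) in a conductor-like polarizable continuum model of acetonitrile.

And how high is the climb? One figure for it is a barrier in electronic energy above the separated molecules at B3LYP-D3(BJ)/ma-def2-SVP (with p functions on hydrogen) in a conductor-like polarizable continuum model of acetonitrile that comes to 20.3 kcal/mol. The second figure is a barrier in free energy (low modes after Grimme, 1 M) above the complex of the two partners at ωB97M-V/def2-TZVP//B3LYP-D3(BJ)/ma-def2-SVP (with p functions on hydrogen) in a conductor-like polarizable continuum model of acetonitrile that comes to 33.0 kcal/mol. The blind forecast of 38.0 kcal/mol for the barrier in free energy (low modes after Grimme, 1 M) above the complex of the two partners at ωB97M-V/def2-TZVP//B3LYP-D3(BJ)/ma-def2-SVP (with p functions on hydrogen) in a conductor-like polarizable continuum model of acetonitrile came out 5.0 kcal/mol too high.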